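A primary amide and a geminal diol carbon sit on the same alkene carbon in the reactant of `C=C([C:3](N)=[O:6])[CH:1](O)[OH:5]>>C=C([CH:3](N)[OH:6])[C:1](O)=[O:5]`. What changes in this step is this: a carbon-hydrogen bond forms, a hydrogen-oxygen bond forms, a carbon-hydrogen bond breaks, a hydrogen-oxygen bond breaks, a carbon-oxygen single bond becomes a double bond and a carbon-oxygen double bond becomes a single bond; the class of this step holds steps that start from one molecule, taken from two public data sets and computed anew, that share one pattern of such changes with it. For the class it counts which bonds change and which of them share an atom, nothing else in the molecule; no member has more than 10 non-hydrogen atoms. The reactant is a single molecule, a substituted acrylamide. C1 is the diol carbon: it bears an unlabelled hydroxyl group, the hydroxyl oxygen O5 with its hydrogen H5, and the hydrogen H1. C3 is the amide carbon: it bears the amino group and the carbonyl oxygen O6. C1 and C3 are each bonded to the alkene carbon between them, which also carries the methylene end by its double bond. H1 passes from C1 to C3: C1-H1 breaks and C3-H1 forms. H5 passes from O5 to O6: O5-H5 breaks and O6-H5 forms. In the same step C1-O5 rises to a double bond and C3-O6 drops to a single bond. At the saddle point the reacting atoms form a ring of six atoms. New in the product is a carboxylic acid at C1, with O5 as its carbonyl oxygen, and a hemiaminal carbon at C3, which now bears the former H1, the amino group and a hydroxyl group on O6. Gas phase, electronic energies, barriers from the minimum at the reactant end of the path; the geometries come from B3LYP-D3(BJ)/def2-SVP. This step's barrier reads 56.8 kcal/mol at B3LYP-D3(BJ)/def2-SVP and 63.5 kcal/mol at ωB97M-V/def2-TZVP, a move by +6.7 kcal/mol. The class's own record, 80 steps computed alike: a median move of +3.2 kcal/mol, eight of ten from +1.9 kcal/mol to +5.4 kcal/mol: this step lies over the upper end of that span. What carries over to a next step computed alike is the barrier at B3LYP-D3(BJ)/def2-SVP plus the class's median, with an allowance of 2.2 kcal/mol, as an estimate of the barrier at ωB97M-V/def2-TZVP: of the steps counted, eight of ten or more bear that out. This step's own barriers, 56.8 kcal/mol at B3LYP-D3(BJ)/def2-SVP and 63.5 kcal/mol at ωB97M-V/def2-TZVP, differ by 6.7 kcal/mol; once the median is added the distance is 3.5 kcal/mol (the sum: 60.0 kcal/mol): outside the allowance. This step is itself among the 80 steps counted.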